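`c1ccc([C:8]2=[CH:7][CH2:3]S[CH2:9]2)nc1`

A: The five-membered ring of the reactant has sulfur between C9 and C3, and each of these two carbons carries a named hydrogen, H9 on C9 and H3 on C3. C9 is bonded to C8, which bears the pyridine ring; C3 is bonded to C7, which bears a hydrogen. As drawn: `c1ccc([C:8]2=[CH:7][CH2:3]S[CH2:9]2)nc1>>c1ccc(-[c:8]2[cH:7][cH:3]s[cH:9]2)nc1.[H][H]`.

B: What changes between the two sides?

A: As drawn, from left to right, this step is a loss of dihydrogen from a five-membered ring (a 1,4-elimination across the ring).

A: H9-C9 and C3-H3 break, and H9-H3 forms. In the drawn product, C9-C8 and C7-C3 rise to double bonds, and C8-C7 drops to a single bond.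

B: Where was the geometry found?

A: The saddle point and the minima on both sides were optimised at B3LYP-D3(BJ)/def2-SVP. Every other level is a single point on those geometries.

B: Then three questions are open. How high is the barrier, what is the reaction energy, and how far do these numbers differ from level to level?

A: Unless something else is named, barriers are counted from the reactant at its lowest located minimum and given in electronic energy, in the gas phase, at B3LYP-D3(BJ)/def2-SVP. The calculation gives a barrier that comes to 60.0 kcal/mol in electronic energy above the reactant at its lowest located minimum at B3LYP-D3(BJ)/def2-SVP in the gas phase. For the two sides, it has a reaction energy that comes to 15.7 kcal/mol in electronic energy between the separate, relaxed molecules of the two sides at B3LYP-D3(BJ)/def2-SVP in the gas phase.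

B: Keep that basis set and take the dispersion term away. What stands there?

A: That single point yields a barrier that comes to 62.2 kcal/mol in electronic energy above the reactant at its lowest located minimum at B3LYP/def2-SVP//B3LYP-D3(BJ)/def2-SVP in the gas phase. Beside it stands a reaction energy that comes to 14.2 kcal/mol in electronic energy between the separate, relaxed molecules of the two sides at B3LYP/def2-SVP//B3LYP-D3(BJ)/def2-SVP in the gas phase.

B: And what is the dispersion term's share in the barrier?

A: At B3LYP-D3(BJ)/def2-SVP, in electronic energy, the D3(BJ) dispersion term lowers the barrier, counted from the reactant at its lowest located minimum, by 2.2 kcal/mol.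

B: Now the other basis set, with the dispersion term kept: what does B3LYP-D3(BJ)/6-31G(d) give?

A: Here we find a barrier that comes to 64.3 kcal/mol in electronic energy above the reactant at its lowest located minimum at B3LYP-D3(BJ)/6-31G(d)//B3LYP-D3(BJ)/def2-SVP in the gas phase. Next to it comes a reaction energy that comes to 18.4 kcal/mol in electronic energy between the separate, relaxed molecules of the two sides at B3LYP-D3(BJ)/6-31G(d)//B3LYP-D3(BJ)/def2-SVP in the gas phase.

B: How far is that barrier from the one at the geometry's own level?

A: In electronic energy in the gas phase, the change from B3LYP-D3(BJ)/def2-SVP to B3LYP-D3(BJ)/6-31G(d)//B3LYP-D3(BJ)/def2-SVP raises the barrier, counted from the reactant at its lowest located minimum, by 4.3 kcal/mol.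

B: And the same basis set with the dispersion term left out, B3LYP/6-31G(d)?

A: This single point has a barrier that comes to 66.5 kcal/mol in electronic energy above the reactant at its lowest located minimum at B3LYP/6-31G(d)//B3LYP-D3(BJ)/def2-SVP in the gas phase. The two sides stand at a reaction energy that comes to 16.9 kcal/mol in electronic energy between the separate, relaxed molecules of the two sides at B3LYP/6-31G(d)//B3LYP-D3(BJ)/def2-SVP in the gas phase. In electronic energy in the gas phase, the change from B3LYP-D3(BJ)/def2-SVP to B3LYP/6-31G(d)//B3LYP-D3(BJ)/def2-SVP raises the barrier, counted from the reactant at its lowest located minimum, by 6.5 kcal/mol.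

B: Two levels remain, M06-2X/6-31G(d) and ωB97M-V/def2-TZVP. What about the first of them?

A: There the saddle point carries a barrier that comes to 67.4 kcal/mol in electronic energy above the reactant at its lowest located minimum at M06-2X/6-31G(d)//B3LYP-D3(BJ)/def2-SVP in the gas phase. For the two sides, we have a reaction energy that comes to 19.8 kcal/mol in electronic energy between the separate, relaxed molecules of the two sides at M06-2X/6-31G(d)//B3LYP-D3(BJ)/def2-SVP in the gas phase. In electronic energy in the gas phase, the change from B3LYP-D3(BJ)/def2-SVP to M06-2X/6-31G(d)//B3LYP-D3(BJ)/def2-SVP raises the barrier, counted from the reactant at its lowest located minimum, by 7.4 kcal/mol.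

B: And the last one?

A: It assigns the saddle point a barrier that comes to 62.9 kcal/mol in electronic energy above the reactant at its lowest located minimum at ωB97M-V/def2-TZVP//B3LYP-D3(BJ)/def2-SVP in the gas phase. The two sides come with a reaction energy that comes to 15.8 kcal/mol in electronic energy between the separate, relaxed molecules of the two sides at ωB97M-V/def2-TZVP//B3LYP-D3(BJ)/def2-SVP in the gas phase. In electronic energy in the gas phase, the change from B3LYP-D3(BJ)/def2-SVP to ωB97M-V/def2-TZVP//B3LYP-D3(BJ)/def2-SVP raises the barrier, counted from the reactant at its lowest located minimum, by 2.9 kcal/mol.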